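`[H]/N=[C:5]1\[C-:2](C)[CH2:1][N+:6]1(C)C`

The bonds of this step change in a four-membered ring, closed in the reactant by N6, C1, C2 and C5: `[H]/N=[C:5]1\[C-:2](C)[CH2:1][N+:6]1(C)C>>[H]/N=[C:5](\[C:2](C)=[CH2:1])[N:6](C)C`. A carbon-nitrogen bond breaks and a carbon-carbon single bond becomes a double bond: this step and the other members of its class, steps that start from one molecule, taken from a public data set and computed anew, share this pattern of bonds. The class takes in which changing bonds share an atom and leaves out all else in a structure; in size the members go up to 10 non-hydrogen atoms. The reactant is a single neutral molecule with two formal charges on that ring. N6 carries the positive charge and bears four carbon substituents: C1, C5 and two methyl groups. C2 carries the negative charge and bears one methyl group beside its bonds to C1 and C5. C1 and C5 each link these two charged atoms. C1 is a methylene group. C5 bears, outside the ring, a double bond to an imine nitrogen with one hydrogen on it. Between the structures, N6-C1 breaks and the ring opens, and C2-C1 rises to a double bond. The product is an open-chain molecule in which C1 is a methylene end doubly bonded to C2, and C2 bears its methyl group and a single bond to C5. N6 is now a neutral amino nitrogen with two methyl groups and its bond to C5, and both formal charges have vanished. B3LYP-D3(BJ)/def2-SVP for energies, geometries and harmonic frequencies alike, an ideal gas at 298.15 K and 1 atm; in this class one molecule passes through the saddle point, and barriers count from the minimum at the reactant end of the path. A free energy of activation holds more than the electronic barrier: the changes in zero-point energy and thermal enthalpy, and the entropy change times minus the temperature. For this step the calculation gives 15.3 kcal/mol in electronic energy and 14.0 kcal/mol in free energy: its correction is -1.3 kcal/mol. -1.0 kcal/mol is the median correction over 74 of the class's steps, and -1.6 kcal/mol to -0.5 kcal/mol holds four in five of them; the step told here lies inside that range. With 1.0 kcal/mol taken off, the electronic barrier met the barrier in free energy within 0.6 kcal/mol in at least four of five counted steps; the same serves for a further step of the class. Tried on this step: 15.3 kcal/mol with 1.0 kcal/mol taken off comes to 14.3 kcal/mol; the calculation gives 14.0 kcal/mol: 0.3 kcal/mol off, inside the margin.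

How often such an estimate holds was counted on some computed cases of the class; for further cases it may hold less often.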